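A: Start with the drawing: `O=[C:5]1[O:9][C@@H:2]2[CH:3]=[CH:6][C@@:11]1(C(F)(F)F)[C:7](C(F)(F)F)=[CH:10]2>>O=[C:5]=[O:9].FC(F)(F)[c:11]1[cH:6][cH:3][cH:2][cH:10][c:7]1C(F)(F)F`. C11 is a quaternary bridgehead carbon: it carries a trifluoromethyl group and is bonded to the carbonyl carbon C5. Its neighbour C7 bears another trifluoromethyl group. C2, the other bridgehead, holds one hydrogen and the ring oxygen O9.

B: What has to go?

A: Two bonds break, C11-C5 and C2-O9. C5 leaves with both of its oxygens as carbon dioxide. The six carbons left behind, C11, C6, C3, C2, C10 and C7, end up as a benzene ring with the two trifluoromethyl groups on neighbouring carbons. The step drawn here, read from left to right, is a retro-Diels-Alder loss of carbon dioxide from the bicyclic adduct of a 2-pyrone and an alkyne.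

B: What would someone looking only at the structures look for?

A: The forecaster reasoned that forming the new ring should release energy. It reasoned that leaving the bicyclic framework should release still more. The forecaster thought that the saddle point should already enjoy part of the stabilization of the ring. The forecaster argued that the trifluoromethyl group at C11 should weaken the bond to C5. Both points would ease the climb.

B: How high is the climb?

A: For the numbers, barriers are counted from the reactant at its lowest located minimum; unless something else is named they are given in electronic energy, in the gas phase, at ωB97M-V/def2-TZVP//B3LYP-D3(BJ)/def2-SVP. The calculation arrives at a barrier in electronic energy above the reactant at its lowest located minimum at ωB97M-V/def2-TZVP//B3LYP-D3(BJ)/def2-SVP in the gas phase that comes to 20.0 kcal/mol. The blind forecast of 23.0 kcal/mol for the barrier in electronic energy above the reactant at its lowest located minimum at ωB97M-V/def2-TZVP//B3LYP-D3(BJ)/def2-SVP in the gas phase lies 3.0 kcal/mol over the calculated value.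

B: And the same structures at other levels?

A: Keeping the structures of the saddle point and of the minima on both sides as B3LYP-D3(BJ)/def2-SVP gave them, the barrier in electronic energy above the reactant at its lowest located minimum in the gas phase is 15.0 kcal/mol at B3LYP-D3(BJ)/def2-SVP, 14.7 kcal/mol at B3LYP/6-31G(d), 14.4 kcal/mol at B3LYP-D3(BJ)/6-31G(d), 20.0 kcal/mol at M06-2X/def2-TZVP and 20.0 kcal/mol at ωB97M-V/def2-TZVP.

B: How far does each one move against the level of the geometries?

A: Set against B3LYP-D3(BJ)/def2-SVP, B3LYP/6-31G(d)//B3LYP-D3(BJ)/def2-SVP moves the barrier, counted from the reactant at its lowest located minimum, by 0.3 kcal/mol, which counts as about the same, both in electronic energy in the gas phase. Next, set against B3LYP-D3(BJ)/def2-SVP, B3LYP-D3(BJ)/6-31G(d)//B3LYP-D3(BJ)/def2-SVP moves the barrier, counted from the reactant at its lowest located minimum, by 0.6 kcal/mol, which counts as about the same, both in electronic energy in the gas phase. Last, set against B3LYP-D3(BJ)/def2-SVP, M06-2X/def2-TZVP//B3LYP-D3(BJ)/def2-SVP raises the barrier, counted from the reactant at its lowest located minimum, by 5.0 kcal/mol, both in electronic energy in the gas phase.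

B: Where does the step lead?

A: The path ends on a -50.0 kcal/mol reaction energy in electronic energy between the minima at the two ends of the path at ωB97M-V/def2-TZVP//B3LYP-D3(BJ)/def2-SVP in the gas phase. The same two minima carry a -55.6 kcal/mol reaction energy in electronic energy between the minima at the two ends of the path at B3LYP-D3(BJ)/def2-SVP in the gas phase. The separated molecules come to a -47.0 kcal/mol reaction energy in electronic energy between the separate, relaxed molecules of the two sides at ωB97M-V/def2-TZVP//B3LYP-D3(BJ)/def2-SVP in the gas phase. The blind forecast of -40.0 kcal/mol for the reaction energy in electronic energy between the separate, relaxed molecules of the two sides at ωB97M-V/def2-TZVP//B3LYP-D3(BJ)/def2-SVP in the gas phase lies 7.0 kcal/mol over the calculated value.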